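`[H]/N=[C:9](\O[CH:1]=[C:4](C)C)[NH2:8]`

Look at the ring of atoms in which the bonds change: C9, C1, C4 and N8, a ring of four reacting atoms at the saddle point. Here is the whole step with its labels: `[H]/N=[C:9](\O[CH:1]=[C:4](C)C)[NH2:8]>>[H]/N=[C:9]1\O[CH:1]1[C:4](C)(C)[NH2:8]`.

What does the reactant `[H]/N=[C:9](/[NH2:8])O[CH:1]=[C:4](C)C` offer you? C9 carries an imine nitrogen, the amino nitrogen N8 and an oxygen. That oxygen leads on to C1, and C1 is doubly bonded to C4, the carbon with the two methyl groups. Now read the product `[H]/N=[C:9]1\O[CH:1]1[C:4](C)(C)[NH2:8]`. The amino group has left C9 and stands on C4. C9 is bonded to C1, and with the oxygen these two carbons make up a three-membered ring.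

Which bonds have to change for that? C9-C1 forms and C4-N8 forms. C9-N8 breaks. C4-C1 drops to a single bond. All of this happens in the same step.

The saddle point and the minima on both sides of it were optimised at B3LYP-D3(BJ)/def2-SVP. The other two levels are single points on those structures. How high is the barrier of such a step? How does the number differ when the level is changed? Before any energy you need the convention: what follows is electronic energy at B3LYP-D3(BJ)/def2-SVP in the gas phase wherever nothing else is named, with each barrier counted from the minimum at the reactant end of the path.

Take the shifts before the barriers themselves, beginning with the level that keeps the basis set of the optimisation. The calculation finds that in electronic energy in the gas phase, the change from B3LYP-D3(BJ)/def2-SVP to B3LYP/def2-SVP//B3LYP-D3(BJ)/def2-SVP raises the barrier, counted from the minimum at the reactant end of the path, by 1.6 kcal/mol. Then comes the level with the other name and the other basis set, where in electronic energy in the gas phase, the change from B3LYP-D3(BJ)/def2-SVP to ωB97M-V/def2-TZVP//B3LYP-D3(BJ)/def2-SVP lowers the barrier, counted from the minimum at the reactant end of the path, by 2.0 kcal/mol.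

And the barriers themselves, in that order of levels? For the migration of the amino group and the ring closure, the barrier in electronic energy above the minimum at the reactant end of the path in the gas phase, always with the saddle point and the minima on both sides as optimised at B3LYP-D3(BJ)/def2-SVP, comes to 82.6 kcal/mol at B3LYP-D3(BJ)/def2-SVP, 84.2 kcal/mol at B3LYP/def2-SVP and 80.6 kcal/mol at ωB97M-V/def2-TZVP.

What about the two ends of the path? The level of the optimisation yields a reaction energy of 27.0 kcal/mol in electronic energy between the minima at the two ends of the path at B3LYP-D3(BJ)/def2-SVP in the gas phase. The first single point has a reaction energy of 28.6 kcal/mol in electronic energy between the minima at the two ends of the path at B3LYP/def2-SVP//B3LYP-D3(BJ)/def2-SVP in the gas phase. From the second single point you get a reaction energy of 22.3 kcal/mol in electronic energy between the minima at the two ends of the path at ωB97M-V/def2-TZVP//B3LYP-D3(BJ)/def2-SVP in the gas phase.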